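What exactly is the barrier of this step, when one saddle point seems to carry several numbers?

Start with the drawing: `Fc1cccc(-c2ccc[c:3]([N:1]=[N+:9]=[N-:6])[n:2]2)c1>>Fc1cccc(-c2ccc[c:3]3[n:1][n:9][n:6][n:2]23)c1`. On the left, a pyridine ring bears the azide chain N1, N9, N6 on C3. C3 stands directly next to the ring nitrogen N2, and the carbon on the other side of N2 carries a phenyl ring with a fluorine meta to the link. On the right, N6 is bonded to N2, so the chain has closed onto the ring nitrogen. N2-N6 is the new bond. The product holds a five-membered ring fused to the six-membered one.

The step drawn here, read from left to right, is an azide-tetrazole ring closure.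

Before any figure, take what a forecaster made of the structures alone. The forecaster reasoned that the climb would come from bending the azide chain and reorganizing the lone pair on N2. The forecaster expected the closed form to lie below the azide. The forecaster reasoned that the new tetrazole ring would make up for the delocalization lost from the azide. The forecaster judged that the aryl group would shift this balance only slightly toward the open form.

Now the height itself. Unless something else is named, an energy here is an electronic energy at ωB97M-V/def2-TZVP on geometries from B3LYP-D3(BJ)/def2-SVP in the gas phase, and a barrier is counted from the reactant at its lowest located minimum. The calculation finds for this closure a barrier of 20.0 kcal/mol in electronic energy above the reactant at its lowest located minimum at ωB97M-V/def2-TZVP//B3LYP-D3(BJ)/def2-SVP in the gas phase. The blind forecast of 17.0 kcal/mol for the barrier in electronic energy above the reactant at its lowest located minimum at ωB97M-V/def2-TZVP//B3LYP-D3(BJ)/def2-SVP in the gas phase lies 3.0 kcal/mol under the calculated value.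

Where does the count begin? One molecule reacts here, on its own. The path also has an end of its own on the reactant side, and that zero carries a barrier of 20.1 kcal/mol in electronic energy above the minimum at the reactant end of the path at ωB97M-V/def2-TZVP//B3LYP-D3(BJ)/def2-SVP in the gas phase.

Next comes the method. On the geometries optimised at B3LYP-D3(BJ)/def2-SVP, the saddle point's and those of the minima on both sides, the barrier in electronic energy above the reactant at its lowest located minimum in the gas phase comes to 20.9 kcal/mol at B3LYP-D3(BJ)/def2-SVP, 20.3 kcal/mol at B3LYP-D3(BJ)/def2-TZVP, 21.0 kcal/mol at M06-2X/6-31G(d), 20.8 kcal/mol at ωB97X-D/6-311+G(d,p) and 20.0 kcal/mol at ωB97M-V/def2-TZVP. The shifts deserve a look one by one. Set against B3LYP-D3(BJ)/def2-SVP, B3LYP-D3(BJ)/def2-TZVP//B3LYP-D3(BJ)/def2-SVP moves the barrier, counted from the reactant at its lowest located minimum, by 0.7 kcal/mol, which counts as about the same, both in electronic energy in the gas phase. Next, set against B3LYP-D3(BJ)/def2-SVP, M06-2X/6-31G(d)//B3LYP-D3(BJ)/def2-SVP moves the barrier, counted from the reactant at its lowest located minimum, by 0.1 kcal/mol, which counts as about the same, both in electronic energy in the gas phase. Last, set against B3LYP-D3(BJ)/def2-SVP, ωB97X-D/6-311+G(d,p)//B3LYP-D3(BJ)/def2-SVP moves the barrier, counted from the reactant at its lowest located minimum, by 0.1 kcal/mol, which counts as about the same, both in electronic energy in the gas phase.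

Where does the step lead? The closure has a reaction energy in electronic energy between the minima at the two ends of the path at B3LYP-D3(BJ)/def2-SVP in the gas phase that comes to 3.5 kcal/mol. The same two ends carry a reaction energy in electronic energy between the minima at the two ends of the path at ωB97M-V/def2-TZVP//B3LYP-D3(BJ)/def2-SVP in the gas phase that comes to -2.4 kcal/mol. The two sides show a reaction energy in electronic energy between the separate, relaxed molecules of the two sides at ωB97M-V/def2-TZVP//B3LYP-D3(BJ)/def2-SVP in the gas phase that comes to -2.5 kcal/mol. The blind forecast of -5.0 kcal/mol for the reaction energy in electronic energy between the separate, relaxed molecules of the two sides at ωB97M-V/def2-TZVP//B3LYP-D3(BJ)/def2-SVP in the gas phase lies 2.5 kcal/mol under the calculated value.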